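`CC(=O)[CH:4]=[N+:2]=[N-:8].CC[C:5](C)=[S:1]`

Which groups sit on the reacting atoms? C4 bears one hydrogen and an acetyl group; C5 bears a methyl group and an ethyl group. The reaction as drawn is `CC(=O)[CH:4]=[N+:2]=[N-:8].CC[C:5](C)=[S:1]>>CC[C@:5]1(C)[N:8]=[N:2][C@@H:4](C(C)=O)[S:1]1`.

As drawn, from left to right, this step is a 1,3-dipolar cycloaddition of a diazo compound to a thiocarbonyl group.

What is each molecule? `CC(=O)[CH:4]=[N+:2]=[N-:8]` is a diazo ketone: C4 is joined to N2 and N2 to the terminal N8, with the formal positive charge on N2 and the formal negative charge on N8. `CC[C:5](C)=[S:1]` is a thioketone, with S1 double-bonded to C5.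

Which bonds change? C4-S1 forms and N8-C5 forms: two new bonds join the end atoms of the diazo chain to the two ends of the thiocarbonyl group. C4-N2 drops to a single bond, and S1-C5 drops to a single bond.

What is new in the product? `CC[C@:5]1(C)[N:8]=[N:2][C@@H:4](C(C)=O)[S:1]1` holds a five-membered ring of C4, N2, N8, C5 and S1, and it carries no formal charges. C4 now bears S1 beside its hydrogen and acetyl group, C5 bears N8 beside its methyl and ethyl groups, and both carbons are stereocentres.

In this class two molecules meet at the saddle point; level, geometries and harmonic frequencies: B3LYP-D3(BJ)/def2-SVP, gas phase; both barriers count from the separated molecules. No vibration is ever at rest; what all of them keep at absolute zero is the zero-point energy, and its change enters the barrier.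

This step's barrier goes from 5.7 kcal/mol in electronic energy to 7.2 kcal/mol with zero-point energy: by +1.5 kcal/mol.

44 steps of the class are counted: their median correction is +1.4 kcal/mol, and four of five run from +1.0 kcal/mol to +1.8 kcal/mol; this step's correction lies inside that range.

A margin of 0.4 kcal/mol around the electronic barrier plus 1.4 kcal/mol took in at least four in five of these steps: keep it for a further step. Applied here the rule yields 7.1 kcal/mol, the calculation 7.2 kcal/mol; that leaves 0.1 kcal/mol, which is inside the margin.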